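Two bonds have to break in `C[c:8]1[n:1][n:9][n:5](-c2ccco2)[n:2]1>>C[C:8]#[N+:2][N-:5]c1ccco1.[N:1]#[N:9]`: C8-N1 and N5-N9. The five-membered ring of the reactant, as drawn, holds one carbon and four nitrogens, with a methyl group on C8 and a furan ring on N5. With C8-N1 and N5-N9 broken, the ring is open, and N1 and N9 leave as the molecule `[N:1]#[N:9]`. No new bond joins atoms that were apart: the other two changes lie in bonds already present, C8-N2 and N9-N1. Both of these are drawn as triple bonds on the product side. N2 and N5 stay joined and carry the formal positive and negative charges of `CC#[N+][N-]c1ccco1`.

As drawn, from left to right, this step is a loss of dinitrogen from a 2,5-disubstituted tetrazole to a nitrile imine.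

The saddle point and the minima on both sides were optimised at B3LYP-D3(BJ)/def2-SVP, and every other level named here is a single point on those structures. Two questions are open. How high is the barrier of this step, and how far does its number differ from one level to another? And what reaction energy does each level give? The level is B3LYP-D3(BJ)/def2-SVP in the gas phase and the energies are given in electronic energy, unless something else is named; a barrier is counted from the reactant at its lowest located minimum.

At the geometry's own level, the calculation gives a 33.3 kcal/mol barrier in electronic energy above the reactant at its lowest located minimum at B3LYP-D3(BJ)/def2-SVP in the gas phase. For the step as a whole, the same structures yield a 15.8 kcal/mol reaction energy in electronic energy between the separate, relaxed molecules of the two sides at B3LYP-D3(BJ)/def2-SVP in the gas phase.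

Two levels that share one basis set come next, and the first of this pair returns a 32.6 kcal/mol barrier in electronic energy above the reactant at its lowest located minimum at B3LYP/6-31G(d)//B3LYP-D3(BJ)/def2-SVP in the gas phase. Its figure for the whole step is a 14.2 kcal/mol reaction energy in electronic energy between the separate, relaxed molecules of the two sides at B3LYP/6-31G(d)//B3LYP-D3(BJ)/def2-SVP in the gas phase. In electronic energy in the gas phase, the change from B3LYP-D3(BJ)/def2-SVP to B3LYP/6-31G(d)//B3LYP-D3(BJ)/def2-SVP moves the barrier, counted from the reactant at its lowest located minimum, by 0.8 kcal/mol, which counts as about the same. The second of the pair returns a 32.5 kcal/mol barrier in electronic energy above the reactant at its lowest located minimum at B3LYP-D3(BJ)/6-31G(d)//B3LYP-D3(BJ)/def2-SVP in the gas phase. For the whole step it gives a 17.9 kcal/mol reaction energy in electronic energy between the separate, relaxed molecules of the two sides at B3LYP-D3(BJ)/6-31G(d)//B3LYP-D3(BJ)/def2-SVP in the gas phase. In electronic energy in the gas phase, the change from B3LYP-D3(BJ)/def2-SVP to B3LYP-D3(BJ)/6-31G(d)//B3LYP-D3(BJ)/def2-SVP moves the barrier, counted from the reactant at its lowest located minimum, by 0.8 kcal/mol, which counts as about the same.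

Two levels with other functionals and other basis sets remain, and the first of these assigns the step a 39.8 kcal/mol barrier in electronic energy above the reactant at its lowest located minimum at PBE0-D3(BJ)/def2-TZVP//B3LYP-D3(BJ)/def2-SVP in the gas phase. Its value for the whole step is a 21.6 kcal/mol reaction energy in electronic energy between the separate, relaxed molecules of the two sides at PBE0-D3(BJ)/def2-TZVP//B3LYP-D3(BJ)/def2-SVP in the gas phase. In electronic energy in the gas phase, the change from B3LYP-D3(BJ)/def2-SVP to PBE0-D3(BJ)/def2-TZVP//B3LYP-D3(BJ)/def2-SVP raises the barrier, counted from the reactant at its lowest located minimum, by 6.4 kcal/mol. The last level in the series assigns a 40.5 kcal/mol barrier in electronic energy above the reactant at its lowest located minimum at ωB97X-D/6-311+G(d,p)//B3LYP-D3(BJ)/def2-SVP in the gas phase. The whole step there comes to a 17.7 kcal/mol reaction energy in electronic energy between the separate, relaxed molecules of the two sides at ωB97X-D/6-311+G(d,p)//B3LYP-D3(BJ)/def2-SVP in the gas phase. In electronic energy in the gas phase, the change from B3LYP-D3(BJ)/def2-SVP to ωB97X-D/6-311+G(d,p)//B3LYP-D3(BJ)/def2-SVP raises the barrier, counted from the reactant at its lowest located minimum, by 7.2 kcal/mol.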